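In `C1CC1[N+:7](=[CH2:6])[O-:3].CO[C:9](C)=[CH2:1]>>CO[C@:9]1(C)[O:3][N:7](C2CC2)[CH2:6][CH2:1]1`, C6 of the nitrone is a methylene end, and N7 next to it bears a cyclopropyl group and O3. On the alkene, C1 is a methylene end as well, while C9 carries a methoxy group and a methyl group. Two bonds form, C6-C1 and O3-C9. C6-N7 drops to a single bond, and C1-C9 drops to a single bond. The product holds a five-membered ring of O3, N7, C6, C1 and C9. The step drawn here, read from left to right, is a 1,3-dipolar cycloaddition of a nitrone to an alkene.

The forecaster reasoned that the methoxy group on C9 would raise the filled orbital of the alkene. It reasoned that this should pair well with the empty orbital of the nitrone. The barrier should then be low, and lower than for a bare alkene. The forecaster expected a small cost from making C9 a fully substituted carbon. The forecaster reasoned that turning two pi bonds into two sigma bonds would release much energy. It thought the new quaternary centre at C9 and the lost conjugation of the two partners would temper that release.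

Energies are given in electronic energy at ωB97M-V/def2-TZVP//B3LYP-D3(BJ)/def2-SVP in the gas phase and a barrier is counted from the separated molecules, unless something else is named. The transition state computed for this step is the endo one. Endo and exo go by the alkene's methyl group here, and not by its ether group. The calculation gives an 18.0 kcal/mol barrier in electronic energy above the separated molecules at ωB97M-V/def2-TZVP//B3LYP-D3(BJ)/def2-SVP in the gas phase. The blind forecast of 12.0 kcal/mol for the barrier in electronic energy above the separated molecules at ωB97M-V/def2-TZVP//B3LYP-D3(BJ)/def2-SVP in the gas phase was 6.0 kcal/mol too low.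

Zero-point energy is the vibrational energy that a molecule retains at its lowest vibrational level. With that term in place, the saddle point carries a 19.2 kcal/mol barrier in electronic energy with zero-point energy above the separated molecules at ωB97M-V/def2-TZVP//B3LYP-D3(BJ)/def2-SVP in the gas phase. Enthalpy comes next, with an 18.8 kcal/mol barrier in enthalpy above the separated molecules at ωB97M-V/def2-TZVP//B3LYP-D3(BJ)/def2-SVP in the gas phase. The harmonic treatment of free energy yields a 31.0 kcal/mol barrier in free energy (harmonic, 1 atm) above the separated molecules at ωB97M-V/def2-TZVP//B3LYP-D3(BJ)/def2-SVP in the gas phase. At B3LYP-D3(BJ)/def2-SVP in the gas phase, free energy (harmonic, 1 atm) in place of electronic energy raises the barrier, counted from the separated molecules, by 13.0 kcal/mol. The treatment of the low modes leads to a 32.1 kcal/mol barrier in free energy (low modes after Grimme, 1 atm) above the separated molecules at ωB97M-V/def2-TZVP//B3LYP-D3(BJ)/def2-SVP in the gas phase. A change of standard state brings a 29.1 kcal/mol barrier in free energy (harmonic, 1 M) above the separated molecules at ωB97M-V/def2-TZVP//B3LYP-D3(BJ)/def2-SVP in the gas phase. The same standard state, with the low modes treated as before, brings a 30.2 kcal/mol barrier in free energy (low modes after Grimme, 1 M) above the separated molecules at ωB97M-V/def2-TZVP//B3LYP-D3(BJ)/def2-SVP in the gas phase.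

The path closes with a -33.2 kcal/mol reaction energy in electronic energy between the minima at the two ends of the path at ωB97M-V/def2-TZVP//B3LYP-D3(BJ)/def2-SVP in the gas phase. The same path carries a -27.0 kcal/mol reaction energy in electronic energy between the minima at the two ends of the path at B3LYP-D3(BJ)/def2-SVP in the gas phase. The separated molecules give a -38.5 kcal/mol reaction energy in electronic energy between the separate, relaxed molecules of the two sides at ωB97M-V/def2-TZVP//B3LYP-D3(BJ)/def2-SVP in the gas phase. The blind forecast of -33.0 kcal/mol for the reaction energy in electronic energy between the separate, relaxed molecules of the two sides at ωB97M-V/def2-TZVP//B3LYP-D3(BJ)/def2-SVP in the gas phase was 5.5 kcal/mol too high.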